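At the reactant end of the path, before any bond has started to change, there is one molecule, the beta-lactone `CN(C)C(=O)[C@H:6]1[CH2:7][C:1](=O)[O:9]1`. Its ring is four-membered: C6 is joined to C7, C7 to C1, C1 to O9, and O9 back to C6. The step as drawn takes this one molecule to two: `CN(C)C(=O)[C@H:6]1[CH2:7][C:1](=O)[O:9]1>>CN(C)C(=O)[CH:6]=[O:9].O=[C:1]=[CH2:7]`. The step drawn here, read from left to right, is a [2+2] cycloreversion of a beta-lactone to a ketene and a carbonyl compound.

Of the four ring bonds, two are lost and two remain. C7-C6 breaks. O9-C1 breaks. These two bonds share no atom, and once both are gone the ring has come apart into two fragments, each of two ring atoms. The two bonds that remain are the ones that gain. C7-C1 rises to a double bond. C6-O9 rises to a double bond. No new bond joins atoms that were apart in the reactant: the atoms doubly bonded in the products are already neighbours in the ring.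

The ring atoms carry different things. C1 is the carbonyl carbon of the lactone: it has no hydrogen, and its carbonyl oxygen stands outside the ring. C7 is a methylene group with two hydrogens and nothing else beyond its two ring bonds. O9 has only its two ring bonds. C6 has one hydrogen and the one substituent of the molecule, a dimethylamide group, attached through the amide carbonyl carbon. C6 is also the one stereocentre as drawn. None of the bonds of the dimethylamide group appears among those that change, and its nitrogen keeps both methyl groups.

The fragment of C7 and C1 becomes the ketene `O=[C:1]=[CH2:7]`, with C7 as its methylene end and C1 still carrying its carbonyl oxygen. The fragment of C6 and O9 becomes the carbonyl compound `CN(C)C(=O)[CH:6]=[O:9]`, an aldehyde in which C6 keeps its hydrogen and stays attached to the dimethylamide group, and O9 is the aldehyde oxygen.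

Counted from the minimum at the reactant end of the path, the energies are electronic, at B3LYP-D3(BJ)/def2-SVP in the gas phase; how far a bond has come is measured by the share made of its change in Wiberg bond order from end to end of the path. This step's barrier is 55.5 kcal/mol and its reaction energy +26.0 kcal/mol. At the saddle point C7-C6 measures 2.15 Å (bond order 0.39) and O9-C1 measures 1.89 Å (bond order 0.36). The 143 steps of its class, computed alike, have a median of 62% for how far the two breaking bonds have come at the saddle point, and eight of ten lie between 55% and 68%; here it is 63% on the mean: this step lies inside that span. These steps split at their median reaction energy, +25.4 kcal/mol: the less uphill half has its saddle points at a median of 57%, the other half at 65%: in this class the bonds have come less far at the saddle points of the less uphill steps; this step is of the more uphill half. Three classes, computed alike and ordered by their median reaction energies, each with that median and, behind it, the median of how far the bonds have come at its saddle points: 3,848 steps of the kind a Diels-Alder reaction: -34.9 kcal/mol, 35%; 68 steps of the kind a [2+2] cycloaddition of two ketenes to a cyclobutane-1,3-dione: -27.8 kcal/mol, 39%; this step's own class, 143 steps: +25.4 kcal/mol, 62%. Eight of ten or more of the steps of this step's class keep within 7 points of its median; allow for as much on a next step of the class; less far the less uphill that next step is.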